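Let us begin with what all four paths share. We have the dipole `C=C/[CH:6]=[N+:9](/C)[O-:1]` and the imine `C[N:2]=[CH2:8]` on the board. The dipole runs C6, N9, O1, with the formal plus charge on N9, the formal minus charge on O1, a vinyl group on C6 and a methyl group on N9. The imine has its double bond between C8 and N2, and N2 carries a methyl group. On every path the two ends of the dipole, C6 and O1, take up the two atoms of the imine, two bonds form, and the product holds a ring of five atoms. On every path too, C6-N9 drops to a single bond and C8-N2 drops to a single bond.

Where do the paths part? They part at the pairing of atoms. One pairing reads `C=C/[CH:6]=[N+:9](/C)[O-:1].C[N:2]=[CH2:8]>>C=C[C@@H:6]1[N:9](C)[O:1][N:2](C)[CH2:8]1`: C6-C8 forms and O1-N2 forms. We call this the carbon pairing, and it comes in two forms, the endo carbon to dipole carbon path and the exo carbon to dipole carbon path. For the exo carbon to dipole carbon path and for the endo carbon to dipole carbon path alike: this way round is one of two ways in which these two partners could add; calculation alone does not settle which way such partners take in an experiment. The other pairing reads `C=C/[CH:6]=[N+:9](/C)[O-:1].C[N:2]=[CH2:8]>>C=C[C@@H:6]1[N:9](C)[O:1][CH2:8][N:2]1C`: C6-N2 forms and O1-C8 forms. We call this the oxygen pairing, and it also comes in two forms, the exo carbon to dipole oxygen path and the endo carbon to dipole oxygen path. On the endo paths the methyl group on N2 points to the side of N9, and on the exo paths it points away from N9.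

Three questions now stand on the board. How far have the new bonds come at each transition state? How high is each barrier? What goes with the barrier among the four?

How far a bond has come needs a measure: the bond orders are of Wiberg's kind, in the IAO basis, at B3LYP-D3(BJ)/def2-SVP. We start with the carbon pairing: C6-C8 stands at 61% of its change in bond order at the transition state of the endo carbon to dipole carbon path, and O1-N2 stands at 41% of its change in bond order. Its exo member comes next: C6-C8 stands at 59% of its change in bond order at the transition state of the exo carbon to dipole carbon path, and O1-N2 stands at 41% of its change in bond order. In the oxygen pairing, C6-N2 stands at 40% of its change in bond order at the transition state of the exo carbon to dipole oxygen path, and O1-C8 stands at 53% of its change in bond order. For its endo member, C6-N2 stands at 48% of its change in bond order at the transition state of the endo carbon to dipole oxygen path, and O1-C8 stands at 38% of its change in bond order. And the position of these saddle points? The transition state is central in all four paths.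

Now the energies. Barriers are counted from the separated molecules; unless something else is named they are given in electronic energy, in the gas phase, at ωB97M-V/def2-TZVP//B3LYP-D3(BJ)/def2-SVP. We write the four barriers side by side: in rising order of the barrier in electronic energy above the separated molecules at ωB97M-V/def2-TZVP//B3LYP-D3(BJ)/def2-SVP in the gas phase: the endo carbon to dipole oxygen path, 14.0 kcal/mol; the exo carbon to dipole oxygen path, 17.1 kcal/mol; the exo carbon to dipole carbon path, 24.7 kcal/mol; the endo carbon to dipole carbon path, 28.6 kcal/mol.

We look inside the oxygen pairing, where the same bonds form: the barrier in electronic energy above the separated molecules at ωB97M-V/def2-TZVP//B3LYP-D3(BJ)/def2-SVP in the gas phase of the endo carbon to dipole oxygen path lies 3.1 kcal/mol below that of the exo carbon to dipole oxygen path. The endo carbon to dipole oxygen path is favoured over the exo carbon to dipole oxygen path, of the paths computed. Set against the carbon pairing, the barrier in electronic energy above the separated molecules at ωB97M-V/def2-TZVP//B3LYP-D3(BJ)/def2-SVP in the gas phase of the endo carbon to dipole oxygen path lies 10.7 kcal/mol below that of the exo carbon to dipole carbon path. Its endo member stands beside it too: the barrier in electronic energy above the separated molecules at ωB97M-V/def2-TZVP//B3LYP-D3(BJ)/def2-SVP in the gas phase of the endo carbon to dipole carbon path lies 14.6 kcal/mol above that of the endo carbon to dipole oxygen path.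

What sets the transition states apart? Which new bond has come further in the carbon pairing? C6-C8 is further along than O1-N2 at the transition state of the exo carbon to dipole carbon path, and at the transition state of the endo carbon to dipole carbon path, O1-N2 is less advanced than C6-C8. The oxygen pairing shows a synchronicity of 0.89 at the transition state of the endo carbon to dipole oxygen path and a synchronicity of 0.86 at the transition state of the exo carbon to dipole oxygen path. The carbon pairing shows a synchronicity of 0.82 at the transition state of the exo carbon to dipole carbon path and a synchronicity of 0.80 at the transition state of the endo carbon to dipole carbon path.

Now the products. In rising order of the reaction energy in electronic energy between the separate, relaxed molecules of the two sides at ωB97M-V/def2-TZVP//B3LYP-D3(BJ)/def2-SVP in the gas phase: the endo carbon to dipole oxygen path, -21.7 kcal/mol, and the exo carbon to dipole oxygen path, -21.7 kcal/mol, about the same; the exo carbon to dipole carbon path, 2.1 kcal/mol, and the endo carbon to dipole carbon path, 2.2 kcal/mol, about the same. Does the reaction energy go along with the barrier here?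

Among the four paths, in every pair that differs in both, the lower barrier in electronic energy above the separated molecules at ωB97M-V/def2-TZVP//B3LYP-D3(BJ)/def2-SVP in the gas phase goes with the lower reaction energy between the separate, relaxed molecules of the two sides; in two further pairs the barrier differs though the reaction energy does not.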